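`C=[C:4]=[C:6]([C:2](=C)C)[NH2:7]`

Two bonds carry the step: C2-C4 forms and C6-C2 breaks. In the reactant `C=[C:4]=[C:6]([C:2](=C)C)[NH2:7]`, C6 holds three things: the amino nitrogen N7, the allene carbon C4 and the isopropenyl carbon C2. In the product `C=[C:4]([C-:6]=[NH2+:7])[C:2](=C)C`, C2 is bonded to C4, and C6 keeps only C4 and N7. So the isopropenyl group moves from C6 to the neighbouring carbon.

What happens to the bonds around the migration? As drawn, C6-C4 drops to a single bond and C6-N7 rises to a double bond, which leaves a formal negative charge on C6 and a formal positive charge on N7.

What shape does the saddle point take? C2, C4 and C6 form a three-membered ring of reacting atoms there, while C6-N7 lies outside that ring. The saddle point and the minima on both sides of it were optimised at B3LYP-D3(BJ)/def2-SVP; the other levels are single points on those structures.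

How high is the barrier, and how far does the number depend on the level at which it is evaluated? Before any value, the convention: energies are given in electronic energy at B3LYP-D3(BJ)/def2-SVP in the gas phase, unless something else is named, and a barrier is counted from the minimum at the reactant end of the path.

What does leaving out the dispersion correction do, with the same basis set? The answer of the single points is that, in electronic energy in the gas phase, the change from B3LYP-D3(BJ)/def2-SVP to B3LYP/def2-SVP//B3LYP-D3(BJ)/def2-SVP moves the barrier, counted from the minimum at the reactant end of the path, by 0.2 kcal/mol, which counts as about the same.

What does the change to the remaining level do? Here, in electronic energy in the gas phase, the change from B3LYP-D3(BJ)/def2-SVP to M06-2X/def2-TZVP//B3LYP-D3(BJ)/def2-SVP raises the barrier, counted from the minimum at the reactant end of the path, by 1.1 kcal/mol.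

Which barriers stand behind these shifts? For this migration, the barrier in electronic energy above the minimum at the reactant end of the path in the gas phase, always with the saddle point and the minima on both sides as optimised at B3LYP-D3(BJ)/def2-SVP, comes to 57.2 kcal/mol at B3LYP-D3(BJ)/def2-SVP, 57.4 kcal/mol at B3LYP/def2-SVP and 58.4 kcal/mol at M06-2X/def2-TZVP.

Where does the product minimum lie relative to the reactant minimum? The geometry's own level has an 18.3 kcal/mol reaction energy in electronic energy between the minima at the two ends of the path at B3LYP-D3(BJ)/def2-SVP in the gas phase. The next level in the same order yields a 19.0 kcal/mol reaction energy in electronic energy between the minima at the two ends of the path at B3LYP/def2-SVP//B3LYP-D3(BJ)/def2-SVP in the gas phase. The remaining level returns an 18.9 kcal/mol reaction energy in electronic energy between the minima at the two ends of the path at M06-2X/def2-TZVP//B3LYP-D3(BJ)/def2-SVP in the gas phase.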